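Begin at the reactant end of the path, before any bond has started to change. What do you have in front of you? One molecule, and this is the whole step as drawn: `O=C(C(F)(F)F)[C@:4]1(C(F)(F)F)[CH2:3][C:8](=O)[O:9]1>>O=[C:8]=[O:9].O=C(C(F)(F)F)[C:4](C(F)(F)F)=[CH2:3]`. The step drawn here, read from left to right, is a loss of carbon dioxide from a beta-lactone ([2+2] cycloreversion to an alkene).

Now read the left-hand side with me. The reactant is a four-membered ring with a carbonyl group built into it. Walk around the ring and you meet C4, then C3, then C8, then O9, and O9 is bonded back to C4. What sits on these atoms? C3 is a methylene carbon, with its two hydrogens and nothing else. C8 is the carbonyl carbon of the lactone, and its second oxygen stands outside the ring. O9 is the ring oxygen, bonded to C8 on one side and to C4 on the other. C4 holds no hydrogen. It bears a trifluoromethyl group directly, and beside that a trifluoroacetyl group, a ketone carbonyl whose carbon carries a second trifluoromethyl group. Both substituents of the ring therefore stand on one carbon. C4 is drawn as a stereocentre, and the alkene on the right has no such centre.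

What must change to get from left to right? Two bonds of the ring break: C3-C8 and C4-O9. The ring comes apart into two fragments, one holding C8 and O9, the other holding C3 and C4. No pair of atoms that stood apart in the reactant ends up bonded. The other two ring bonds change their order: C3-C4 rises to a double bond, and O9-C8 rises to a double bond. On the right, C8 carries two double bonds, one to O9 and one to the oxygen it held as a carbonyl, and that fragment is carbon dioxide. The other fragment is the alkene, with C3 as its methylene end. C4 keeps the trifluoromethyl group and the trifluoroacetyl group, and none of the bonds within those groups changes as drawn. Where, between these two ends, does the saddle point lie, and where does that place this step among its like?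

A bond's progress is the share made of its change in Wiberg bond order from end to end of the path; the energies, electronic, in the gas phase, at B3LYP-D3(BJ)/def2-SVP, count from the minimum at the reactant end of the path. 41.2 kcal/mol is the barrier, -21.7 kcal/mol the reaction energy. The saddle point in numbers: C3-C8 1.83 Å (bond order 0.50) and C4-O9 2.06 Å (bond order 0.24). At the saddle point the two breaking bonds have come 60% of their way on the mean; its class, 142 steps computed alike, has a median of 59%, with eight of ten from 57% to 60%: this step lies at the upper edge of that span, within a point of its end. Up to a reaction energy of -14.7 kcal/mol, their median, these steps make up the more downhill half, with saddle points at a median of 59%; the other half at 59%: within a point of each other: in this class the two halves do not part; this step is of the more downhill half. Beside two other classes computed alike, from the most downhill on, each with its median reaction energy and the median of how far the bonds have come at its saddle points: 120 steps of the kind a 1,3-dipolar cycloaddition of an azomethine imine to an alkene: -37.5 kcal/mol, 31%; this step's own class, 142 steps: -14.7 kcal/mol, 59%; 143 steps of the kind a [2+2] cycloreversion of a beta-lactone to a ketene and a carbonyl compound: +25.4 kcal/mol, 62%. In 0 of every 100 steps of this step's class the bond that stands in C3-C8's place is further along at the saddle point than the one in C4-O9's, in 98 the other way round; in 2 the two are level or no call can be made; in this step C4-O9 is the further along. A next step of this step's class has 2 points to allow for around the class's median: eight of ten or more of its steps keep within that.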